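The step as drawn is `[CH:7]#[N+:6][O-:8].c1coc([CH:9]=[O:4])n1>>c1coc([C@H:9]2[O:8][N:6]=[CH:7][O:4]2)n1`.

As drawn, from left to right, this step is a 1,3-dipolar cycloaddition of a nitrile oxide to a carbonyl group.

What sits on the reacting atoms? On the left, the nitrile oxide `[CH:7]#[N+:6][O-:8]` is a chain of three heavy atoms, with N6 in the middle, formally positive, and O8 at one end, formally negative. At the other end stands C7, triply bonded to N6 and bearing one hydrogen and no other group. Its partner `[O:4]=[CH:9]c1ncco1` is an aldehyde: C9 carries one hydrogen and an oxazole ring, attached at the ring carbon that stands between the ring oxygen and the ring nitrogen, and O4 is double-bonded to C9.

Which bonds are new? Two bonds form, C7-O4 and O8-C9. The carbon end of the nitrile oxide takes the oxygen of the carbonyl group, and its oxygen end takes the carbon of that group.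

Which bonds are gone? As drawn, none disappears. O4-C9 drops to a single bond. C7-N6, triple on the left, is double on the right. The formal charges on N6 and O8 are absent from the right side.

What stands on the right? One molecule, `[CH:7]1=[N:6][O:8][C@H:9](c2ncco2)[O:4]1`, in which C9, O8, N6, C7 and O4 make up a five-membered ring. C9 is a stereocentre there, drawn in one configuration.

Energies, geometries and harmonic frequencies alike come from B3LYP-D3(BJ)/def2-SVP, gas phase; both reaction energies are taken between the separate, relaxed molecules of the two sides, the reactant side's energy being taken off the product side's; the class is one in which two molecules become one; ideal gases, 1 atm for each species, 298.15 K: so the free energies are defined; the entropy term is the step's change of entropy times minus the temperature, and entropy that is lost gives that term a plus sign. The correction of this step is +15.9 kcal/mol: its reaction energy is -28.9 kcal/mol in electronic energy and -13.0 kcal/mol in free energy. By itself the entropy term is +12.7 kcal/mol: of two molecules' translation and rotation only one molecule's is left in the product; what is left of the correction, +3.2 kcal/mol, is zero-point energy and thermal enthalpy. Class aside, over 30,148 computed steps in which two molecules become one, none larger than 28 non-hydrogen atoms, the corrections have +18.1 kcal/mol as their median, and four in five of them lie from +16.0 kcal/mol to +19.8 kcal/mol; for a similar step of a class not counted here the rule by the count of molecules says: add 18.1 kcal/mol to its electronic reaction energy; margin 2.1 kcal/mol. The margin is too narrow for some kinds of joining, though, whose correction is only about 15 kcal/mol. In this one class 75 steps are counted: median correction +17.4 kcal/mol, four fifths of them between +16.2 kcal/mol and +18.4 kcal/mol; this step's own correction lies under that range. The class's rule gives a further step's reaction energy in free energy as its electronic reaction energy plus 17.4 kcal/mol, and its margin is 1.2 kcal/mol (that range's widest reach from the median: at least four in five of the counted corrections are inside that margin); it is the correction's spread that the margin measures: how accurate the reaction energy is at this level is another matter. On this step, by the count of molecules alone, -28.9 kcal/mol plus 18.1 kcal/mol gives -10.8 kcal/mol, which lies 2.2 kcal/mol from the computed -13.0 kcal/mol: outside the count's margin of 2.1 kcal/mol. The class's rule, worked likewise: -28.9 kcal/mol plus 17.4 kcal/mol gives -11.5 kcal/mol, and that lies 1.5 kcal/mol from the computed -13.0 kcal/mol, outside the class's margin of 1.2 kcal/mol; of the two the class's rule lands nearer. With the geometries unchanged, a better level, ωB97M-V/def2-TZVP, gives this step an electronic reaction energy of -37.1 kcal/mol.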